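Bonds to be made and broken, in the reaction as drawn, `FC(F)(F)c1ccc(C[CH:3]=[O+:7][BH3-:1])cc1>>FC(F)(F)c1ccc(C[CH2:3][O:7][BH2:1])cc1`: H1-C3 forms and B1-H1 breaks, as H1 passes from boron B1 to carbon C3 within one molecule. That molecule is the Lewis adduct of borane and an aldehyde, drawn with a formal negative charge on B1 and a formal positive charge on O7. B1 carries three hydrogens, H1 among them, and its only other neighbour is O7. O7 stands between B1 and C3 and is double-bonded to C3. Besides O7, the carbonyl carbon C3 bears one hydrogen and a methylene group. That methylene group links C3 to a benzene ring, and the ring carbon opposite the point of attachment bears a trifluoromethyl group. H1 starts on B1, and B1 and C3 are both bonded to O7, which makes the shift one between two neighbours of the same oxygen. In the product, a neutral alkoxyborane, C3 bears the former H1 as its second hydrogen, C3-O7 drops to a single bond, B1 is left with two hydrogens, and the formal charges on B1 and O7 are gone.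

Of this reaction's class 44 reactions are computed by us and summarised on a card (the numbers of one class's reactions, counted together); each is, as drawn, a hydride shift from boron to carbon in the Lewis adduct of a borane and a carbonyl compound; without exception they start from the adduct of an aldehyde whose formyl group stands on a CH2 group, and borane or dimethylborane, and have their barrier counted from that adduct, not from the free reactants. Energies are electronic energies at ωB97M-V/def2-TZVP//B3LYP-D3(BJ)/def2-SVP in the gas phase; a barrier counts from the minimum at the reactant end of the path. Half of the card's barriers lie under 12.6 kcal/mol, half over it; the middle eight tenths reach from 9.7 kcal/mol to 14.0 kcal/mol. On its own members, one left out at a time, the card's estimate errs by 1.6 kcal/mol on the mean and stays within two kcal/mol for 73% of them. Made without this reaction, the estimate is 12.5 kcal/mol. This reaction's own calculation finds a barrier of 13.4 kcal/mol. The range of eight in ten of the card's barriers has this one inside it. The estimate is 0.9 kcal/mol too low; this miss is smaller than the card's mean error, 1.6 kcal/mol. At the saddle point, the card has H1-C3 between 1.92 Å and 2.12 Å in eight of ten reactions and estimates 2.03 Å; calculated: 2.12 Å; the card has B1-H1 between 1.24 Å and 1.26 Å in eight of ten reactions and estimates 1.25 Å; calculated: 1.24 Å.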